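How high is the barrier of this step? We will reach that figure, but first look at the drawing.

`[Cu:1]<-1(<-[P:3](C(C)(C)C)(C(C)(C)C)C)(<-[CH:4](CO/N=C2/C(c3c4c([nH]c3)c(C)ccc4)=Nc3c2cccc3C)=[CH2:5]1)[B:2]1OCCO1>>[Cu:1]([C@H:4]([CH2:5][B:2]1OCCO1)CO/N=C1/C(c2c3cccc(C)c3[nH]c2)=Nc2c(cccc21)C)<-[P:3](C(C)(C)C)(C(C)(C)C)C`

An arrow in the drawing marks a ligand atom that lends electrons to the metal, and arrows from neighbouring carbons stand together for one side-on hold. The ligands on Cu1 at the start include di-tert-butylmethylphosphine and a boryl group. Beside them on Cu1 lies the alkene C4-C5. C5 is its end methylene, and C4 carries a methylene linked through oxygen to an oxime, whose far side holds methylated indole-type ring systems. B2 sits in a five-membered ring with two oxygens.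

Which atoms move? What happens here is the shift of a boryl group from copper to the end carbon of a bound alkene. By the drawing, C5-B2 forms while Cu1-B2 and Cu1-C5 break. The energies and coordinates were taken from a neural network potential named OrbMol v2; OrbMol v2 imitates ωB97M-V/def2-TZVPD, and a small network trained at that level on like steps corrected both geometries and energies.

The drawing leaves some matters open, so take them in turn. Which spin state applies? All three points were computed as singlets. Where does the story begin? This is a single step of the cycle, from a complex treated as formed. Could another group of the molecule react? No other reactive group of the molecule was examined. And what of the opposite orientation of addition? The drawing fixed the direction of addition, the calculation did not find it, and the direction with Cu1 on C5 is not covered here.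

Now follow the shape through the three points, beginning at the metal. Cu1-B2 runs from 2.03 Å at the start to 2.04 Å in the transition state. At the start Cu1-C5 is 2.03 Å, at the transition state 1.97 Å, at the end 2.92 Å. Cu1-C4 is 2.09 Å at the start, 2.02 Å at the saddle point and 1.97 Å at the end. Cu1-P3 runs from 2.26 Å through 2.20 Å in the transition structure to 2.24 Å. In the alkene unit, at the start C4-C5 is 1.38 Å, at the saddle point 1.47 Å, at the end 1.55 Å. For the new bond, C5-B2 is 1.56 Å at the end. The saddle-point length of C5-B2 is left out, as the method fixes it less well. In the final drawing, B2 with its ring sits on C5, while Cu1 stays on C4 and keeps the phosphine.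

Back to your question. Energies are gas-phase electronic energy, measured from the first minimum. The answer is a climb of 10.6 kcal/mol to the saddle point. The path was followed from a single initial conformer. Counted from the start, the final form is 25.5 kcal/mol lower. The final form then faces 36.1 kcal/mol for the reverse step.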